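I start with what is drawn. The first molecule is `[CH2-:1]/[N+:3](C)=[CH:6]\C#N`. Its N3 carries a methyl group and the formal positive charge. On one side of N3 sits C1, a bare methylene end with the formal negative charge. On the other side sits C6, which bears a cyano group. The second molecule is `[CH:9]#[C:4]C(C)=O`. C4 holds the acetyl group and C9 is the terminal carbon with one hydrogen. C6-C9 forms and C1-C4 forms. That closes a five-membered ring, `CC(=O)C1=C[C@H](C#N)N(C)C1`.

How high would the climb be, judged from the structures alone? The forecaster reasoned that the cyano group would calm the ylide. It thought that an alkyne should pay for bending out of linearity. Against that, the forecaster judged the acetyl group to activate the alkyne strongly, and it reasoned that the frontier gap between the partners would be small. For the reaction energy the forecaster argued that two pi bonds would turn into two sigma bonds. It expected the charge separation of the ylide to be quenched and the ring double bond to conjugate with the ketone.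

Now I need an energy, and a convention comes with it: energies are given in electronic energy at ωB97M-V/def2-TZVP//B3LYP-D3(BJ)/def2-SVP in the gas phase, unless something else is named, and a barrier is counted from the separated molecules. At the saddle point I find a -2.1 kcal/mol barrier in electronic energy above the separated molecules at ωB97M-V/def2-TZVP//B3LYP-D3(BJ)/def2-SVP in the gas phase. On the height: the blind forecast of 11.0 kcal/mol for the barrier in electronic energy above the separated molecules at ωB97M-V/def2-TZVP//B3LYP-D3(BJ)/def2-SVP in the gas phase lies 13.1 kcal/mol over the calculated value.

I move the starting point. The two partners form a complex, and from there the calculation gives a 5.3 kcal/mol barrier in electronic energy above the complex of the two partners at ωB97M-V/def2-TZVP//B3LYP-D3(BJ)/def2-SVP in the gas phase. At the level of the geometry itself, counted from the complex of the two partners the barrier in electronic energy at B3LYP-D3(BJ)/def2-SVP in the gas phase is 10.0 kcal/mol higher than counted from the separated molecules. Keep basis-set superposition in mind: with a double-zeta basis, partners that sit close use each other's basis functions, so the complex and the saddle point both come out a few kcal/mol too low relative to the separated molecules.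

Next I keep the geometries and change the level: with the saddle point and the minima on both sides kept as optimised at B3LYP-D3(BJ)/def2-SVP, the barrier in electronic energy above the separated molecules in the gas phase comes to -5.1 kcal/mol at B3LYP-D3(BJ)/def2-SVP, -2.5 kcal/mol at B3LYP-D3(BJ)/def2-TZVP, -1.9 kcal/mol at M06-2X/def2-TZVP and -2.1 kcal/mol at ωB97M-V/def2-TZVP. One shift I write down as such: set against B3LYP-D3(BJ)/def2-SVP, M06-2X/def2-TZVP//B3LYP-D3(BJ)/def2-SVP raises the barrier, counted from the separated molecules, by 3.2 kcal/mol, both in electronic energy in the gas phase.

The medium comes after that. For the continuum of toluene, going from the gas phase to a conductor-like polarizable continuum model of toluene at B3LYP-D3(BJ)/def2-SVP, in electronic energy, raises the barrier, counted from the separated molecules, by 1.2 kcal/mol. For acetonitrile, going from the gas phase to a conductor-like polarizable continuum model of acetonitrile at B3LYP-D3(BJ)/def2-SVP, in electronic energy, raises the barrier, counted from the separated molecules, by 2.3 kcal/mol.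

I finish with the other side of the step, where the product stands with a reaction energy in electronic energy between the separate, relaxed molecules of the two sides at ωB97M-V/def2-TZVP//B3LYP-D3(BJ)/def2-SVP in the gas phase that comes to -80.6 kcal/mol. The blind forecast of -62.0 kcal/mol for the reaction energy in electronic energy between the separate, relaxed molecules of the two sides at ωB97M-V/def2-TZVP//B3LYP-D3(BJ)/def2-SVP in the gas phase lies 18.6 kcal/mol over the calculated value.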